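On the benzene ring of `CC(C)Cc1ccc[c:7]([N+:1]#[C-:5])c1`, C7 bears an isocyano group, with N1 attached to the ring and C5 at the open end; on the benzene ring of `CC(C)Cc1ccc[c:7]([C:5]#[N:1])c1`, C7 bears a cyano group, with C5 attached to the ring and N1 at the open end. The step drawn here, read from left to right, is a rearrangement of an isocyanide to a nitrile.

Each of the two ring carbons next to C7 carries a hydrogen atom, and no substituent stands ortho to C7. One of these two neighbours lies between C7 and the ring carbon that bears the isobutyl group, and the isobutyl group stands meta to the group on C7. That isobutyl group is joined to the ring through a methylene carbon, which in turn is joined to a carbon bearing two methyl groups. The ring is six-membered, with four ring carbons bearing hydrogen and two bearing substituents.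

The left-hand structure carries formal charges, a positive one on N1 and a negative one on C5, and the right-hand structure carries none. N1 and C5 are joined by a triple bond in both drawings. In the reactant, C7 is singly bonded to N1, and C5 has N1 as its sole neighbour. In the product, C7 is singly bonded to C5, and N1 has C5 as its sole neighbour. Two bonds therefore change: C7-C5 forms and C7-N1 breaks. C7 keeps its two bonds within the ring. The two structures are isomers, with one molecule on each side, and nothing enters or leaves. The ring hydrogens, the methylene carbon and the rest of the isobutyl group are drawn identically on both sides. What differs is the sequence of the two atoms on C7: C5 goes from one neighbour to two, and N1 from two neighbours to one. All the change in connection is thus confined to the three labelled atoms C7, N1 and C5. How far have C7-C5 and C7-N1 come at the saddle point of this step, and where does that place the step among others of its class?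

Counted from the minimum at the reactant end of the path, the energies are electronic, at B3LYP-D3(BJ)/def2-SVP in the gas phase; how far a bond has come is measured by the share made of its change in Wiberg bond order from end to end of the path. The barrier comes to 42.1 kcal/mol, the reaction energy to -19.2 kcal/mol. The saddle point has C7-C5 at 1.64 Å (bond order 0.68) and C7-N1 at 1.79 Å (bond order 0.44). There the two forming and breaking bonds have come 61% of their way on the mean; in its class, 195 steps computed alike, the median is 61% and eight of ten lie between 53% and 62%: this step lies at that median. The 87 classes computed alike, cut in three by their median reaction energies: in the most downhill third (-107.9 kcal/mol to -31.5 kcal/mol) the classes' saddle points lie at a median of 27%, in the middle third at 39%, in the third at the uphill end (-9.5 kcal/mol to +39.7 kcal/mol) at 51%; this step's class, at -19.3 kcal/mol, is of the middle third; for related steps textbooks know this direction, the more downhill the earlier the saddle point, as the Hammond postulate.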